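At the reactant end of the path, every bond stands as drawn on the left of `O=[N+]([O-])c1cccc([N:1]=[N+:7]=[N-:9])c1.C1C[CH:8]=[CH:5]1>>O=[N+]([O-])c1cccc([N:1]2[N:7]=[N:9][C@@H:8]3CC[C@H:5]23)c1`.

As drawn, from left to right, this step is a 1,3-dipolar cycloaddition of an azide to an alkene.

On the left, the chain N1, N7, N9 hangs from a benzene ring through N1. N7 carries the formal positive charge of the chain and N9 the formal negative one. The nitro group stands on the ring carbon two positions from the one that bears N1, and no bond of that group changes in the drawing. The other partner is a four-membered carbon ring with a double bond between C5 and C8. C5 and C8 each carry one hydrogen on both sides of the arrow, and the two methylene carbons of that ring are untouched.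

Reading across the arrow, the two ends of the chain meet the two alkene carbons. N1-C5 forms and N9-C8 forms, so a new five-membered ring closes through N1, N7, N9, C8 and C5. C8 and C5 end up shared by this ring and the four-membered one. C5-C8 drops to a single bond, and N1-N7 drops to a single bond as well. In the drawn product, N7 and N9 are joined by a double bond, and the formal charges of the chain are gone.

Following N1-C5 and N9-C8 along the path calls for two conventions. What follows is electronic energy at B3LYP-D3(BJ)/def2-SVP in the gas phase, with each barrier counted from the complex of the two partners, wherever nothing else is named. By bond order is meant the Wiberg bond order in the IAO basis.

Where does the transition state lie? The transition state comes at 40% of the stretch of the path in which the bonds change. The atoms to watch there are N1, C5, N9 and C8: at 40% of the stretch of the path in which the bonds change, the electronic energy at B3LYP-D3(BJ)/def2-SVP in the gas phase is 19.0 kcal/mol above the complex of the two partners, with N1-C5 at 2.22 Å (bond order 0.28), N9-C8 at 2.13 Å (0.35).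

How far have the two forming bonds come at this saddle point? The two forming bonds have made 32% of their change in bond order at the transition state, on average: by that measure (under 40% early, over 60% late) it is early; where it lies on the way, in per cent of the stretch, is another measure.

How high is the barrier? The step carries a barrier that comes to 19.0 kcal/mol in electronic energy above the complex of the two partners at B3LYP-D3(BJ)/def2-SVP in the gas phase. Beside it, the calculation places a barrier that comes to 23.3 kcal/mol in electronic energy above the complex of the two partners at ωB97M-V/def2-TZVP//B3LYP-D3(BJ)/def2-SVP in the gas phase.

The path has a single stage. Attention then stays on N1-C5 and N9-C8: at 76% of the stretch of the path in which the bonds change, the electronic energy at B3LYP-D3(BJ)/def2-SVP in the gas phase is 1.8 kcal/mol above the complex of the two partners, with N1-C5 at 1.87 Å (bond order 0.70), N9-C8 at 1.70 Å (0.82).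

The path goes on beyond the point at 76% of that stretch: the energy there is still 30.5 kcal/mol above the minimum at the product end of the path. The calculation finds a reaction energy of -28.7 kcal/mol in electronic energy between the minima at the two ends of the path at B3LYP-D3(BJ)/def2-SVP in the gas phase.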